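The question is how high the barrier of the step `C1CCCCN1C(=O)c1c2c(CC[C@@H](NCC[c:5]3[cH:7][c:4](O)ccc3)C2)n(n1)-c1ccccc1.[CH3:8]>>C(CN[C@@H]1CCc2c(C1)c(nn2-c1ccccc1)C(=O)N1CCCCC1)[C:5]1C=CC=[C:4](O)[C@@H:7]1[CH3:8]` stands and how long C7-C8 is at the transition state. As drawn, the step is an attack of a small carbon radical on a carbon of a six-membered aromatic ring.

The forecaster could see the structures and the bonds that change; it could see no number of the calculation. In the substrate, C7 is the ring carbon bearing hydrogen between C4, which carries the hydroxyl group, and C5, which carries the side chain. C8 is the carbon of the methyl radical. The new bond C7-C8 forms between these two carbons, and C5-C7 and C4-C7 drop to single bonds in the product.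

The forecaster reasoned that the only cost would be disturbing the aromatic ring, and it expected the new carbon-carbon bond to repay part of that cost. The hydroxyl group on C4 should raise the electron density at C7, but the forecaster judged the benefit slight for a methyl radical close to neutral in polarity. The side chain on C5 should give slight stabilisation of the developing radical. The two flanking substituents should add a small penalty at C7. The forecaster expected the pyrazole, the piperidine amide and the amine to lie too far away to matter electronically. The forecaster thought that dispersion contact between the radical and the large molecule could lower the electronic energy slightly. The forecaster judged addition to an unsubstituted benzene ring a fair yardstick for the barrier, and it expected slight activation from the substituents. The forecaster expected an early transition state, and that should leave C7-C8 long.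

The zero is the separate molecules, in gas-phase electronic energy. Energies and structures were taken from OrbMol v2, a neural network potential.

The addition at C7 has a barrier that comes to 6.2 kcal/mol. The blind forecast of 7.5 kcal/mol for the barrier came out 1.3 kcal/mol too high. This step carries a reaction energy of -18.7 kcal/mol between the isolated, relaxed molecules of the two sides. The barrier is that of one initial conformer.

Now the geometry. The two ring bonds at C7 measure C5-C7 at 1.40 Å at the path's start and C4-C7 at 1.39 Å at the path's reactant end. The same pair shows a C5-C7 distance of 1.42 Å in the transition state and C4-C7 at 1.41 Å in the transition state. The calculation then has C5-C7 at 1.51 Å at the product end of the path and C4-C7 at 1.50 Å at the product end, beside a C7-C8 separation of 1.55 Å in the path's last minimum. The bond in question shows C7-C8 measuring 2.18 Å at the saddle. The forecast of 2.30 Å for C7-C8 came out 0.12 Å too long. The potential aims to copy ωB97M-V with def2-TZVPD. A fit to DFT on related steps raised the energy of the separated reactants by four tenths of a kcal/mol.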